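Student: When someone quotes the barrier for this ring opening, which number do they mean?

Tutor: Start with the drawing, `O=[C:4]1[CH2:2][C@H:3](C2CCC2)[CH2:7]1>>O=[C:4]=[CH2:2].C1CC([CH:3]=[CH2:7])C1`. The reactant `O=[C:4]1[CH2:2][CH:3](C2CCC2)[CH2:7]1` is a four-membered ring ketone. C4 is the carbonyl carbon, and the two methylene carbons C2 and C7 sit on either side of it. C3 lies across the ring from C4 and bears a cyclobutyl group. C2-C3 breaks and C7-C4 breaks. That leaves the oxygen, C4 and C2 in `C=C=O`, and it leaves C3 and C7 as the vinyl group of `[CH2:7]=[CH:3]C1CCC1`, with the cyclobutyl group still on C3.

From the structures alone, the forecaster reasoned that two single bonds between carbons are traded for two pi bonds. It reasoned that opening the small ring should pay back part of that cost, while the cumulated product would be rich in energy. The reaction energy was therefore expected to be positive. For the barrier, the forecaster argued that poor orbital overlap and a needed twist of the ring should make the fragmentation costly. The alkyl group on C3 was expected to trim that cost a little.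

Now the convention: unless something else is named, an energy here is an electronic energy at ωB97M-V/def2-TZVP on geometries from B3LYP-D3(BJ)/def2-SVP in the gas phase, and a barrier is counted from the reactant at its lowest located minimum. In that convention the saddle point stands at a barrier of 51.3 kcal/mol in electronic energy above the reactant at its lowest located minimum at ωB97M-V/def2-TZVP//B3LYP-D3(BJ)/def2-SVP in the gas phase. The blind forecast of 55.0 kcal/mol for the barrier in electronic energy above the reactant at its lowest located minimum at ωB97M-V/def2-TZVP//B3LYP-D3(BJ)/def2-SVP in the gas phase lies 3.7 kcal/mol over the calculated value. On the balance between the two sides, the blind forecast of 15.0 kcal/mol for the reaction energy in electronic energy between the separate, relaxed molecules of the two sides at ωB97M-V/def2-TZVP//B3LYP-D3(BJ)/def2-SVP in the gas phase lies 11.8 kcal/mol under the calculated value.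

The same saddle point carries other numbers, one for each kind of energy. With the vibrations at rest included, going from electronic energy to electronic energy with zero-point energy at B3LYP-D3(BJ)/def2-SVP in the gas phase lowers the barrier, counted from the reactant at its lowest located minimum, by 2.0 kcal/mol. For the thermal step, going from electronic energy to enthalpy at B3LYP-D3(BJ)/def2-SVP in the gas phase lowers the barrier, counted from the reactant at its lowest located minimum, by 1.8 kcal/mol. The harmonic free energy comes next: going from electronic energy to free energy (harmonic, 1 atm) at B3LYP-D3(BJ)/def2-SVP in the gas phase lowers the barrier, counted from the reactant at its lowest located minimum, by 1.9 kcal/mol.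

One refinement concerns soft vibrations. In the treatment after Grimme, the entropy of each vibration lies between that of a harmonic oscillator and that of a free rotor, closer to the rotor the softer the vibration is, while zero-point energy and enthalpy stay harmonic. With this treatment, going from electronic energy to free energy (low modes after Grimme, 1 atm) at B3LYP-D3(BJ)/def2-SVP in the gas phase lowers the barrier, counted from the reactant at its lowest located minimum, by 2.1 kcal/mol.

The remaining choice is the standard state, and for the harmonic free energy the calculation arrives at a barrier of 49.4 kcal/mol in free energy (harmonic, 1 M) above the reactant at its lowest located minimum at ωB97M-V/def2-TZVP//B3LYP-D3(BJ)/def2-SVP in the gas phase.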